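The groups that matter sit directly on the reacting atoms. In `O=C1CC[N+:9](=[CH2:2])[N-:8]1`, N9 carries the formal positive charge and is joined by a double bond to a methylene end, C2. Its ring neighbour N8 carries the formal negative charge and stands next to the carbonyl carbon. This ring has five members. In `COB(OC)[C:6]#[CH:1]`, a triple bond joins C6 and C1; C6 bears the boron atom with its two methoxy groups, and C1 is the terminal carbon, with one hydrogen. On the right of the arrow stands `COB(OC)[C:6]1=[CH:1][N:8]2C(=O)CC[N:9]2[CH2:2]1`.

As drawn, from left to right, this step is a 1,3-dipolar cycloaddition of an azomethine imine to an alkyne. Two bonds form, C2-C6 and N8-C1. The labels pair the ends: the methylene end C2 bonds to the boron-bearing carbon C6, and N8 bonds to the terminal carbon C1. A new ring closes through C6, C1, N8, N9 and C2, and N8 and N9 stand at the fusion of the two rings. In the drawing, C2-N9 drops to a single bond, and C6-C1, triple on the left, is double on the right. The boron atom stays on C6, and the formal charges are gone from the right-hand structure.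

The drawing leaves three matters open. Where on the path does the transition state lie? How far have the forming bonds come there? Do they change together or one after the other?

What follows is electronic energy at B3LYP-D3(BJ)/def2-SVP in the gas phase wherever nothing else is named, with each barrier counted from the complex of the two partners. The bond orders are of Wiberg's kind, in the IAO basis and the charges are IAO charges.

Where, then, does the transition state lie? The transition state is reached at 40% of the stretch of the path in which the bonds change. The atoms to look at there are C2 with C6 and N8 with C1. At 40% of the stretch of the path in which the bonds change the electronic energy at B3LYP-D3(BJ)/def2-SVP in the gas phase is 13.7 kcal/mol above the complex of the two partners, with C2-C6 at 2.27 Å (bond order 0.31), N8-C1 at 2.06 Å (0.37). For the transition state the calculation gives a 13.7 kcal/mol barrier in electronic energy above the complex of the two partners at B3LYP-D3(BJ)/def2-SVP in the gas phase; beside it stands a 15.5 kcal/mol barrier in electronic energy above the complex of the two partners at ωB97M-V/def2-TZVP//B3LYP-D3(BJ)/def2-SVP in the gas phase.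

How far have the two forming bonds come at this point? At the transition state the two forming bonds stand, on average, at 31% of their change in bond order; under 40% counts as early and over 60% as late, so it is early; the per cent of the stretch measures something else, the place on the way. And which of the two, C2-C6 or N8-C1, has come further? N8-C1 and C2-C6 are about equally far along at the transition state. Do they change together along the whole path, or one after the other? Along the path N8-C1 and C2-C6 change together. Along the path the bonds change in one stage.

Then C2-C6 and N8-C1 are the bonds to read once more. At 77% of the stretch of the path in which the bonds change the electronic energy at B3LYP-D3(BJ)/def2-SVP in the gas phase is 14.9 kcal/mol below the complex of the two partners, with C2-C6 at 1.77 Å (bond order 0.83), N8-C1 at 1.60 Å (0.90). The point at 77% of that stretch is not the path's end: its energy stands 33.0 kcal/mol above the minimum at the product end of the path. For the whole step the calculation gives a reaction energy in electronic energy between the minima at the two ends of the path at B3LYP-D3(BJ)/def2-SVP in the gas phase that comes to -47.9 kcal/mol.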